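Study notes, reaction as drawn: `N(C([C@@]1(N(C([c:1]2c(c(Cl)s[cH:3]2)OC)=O)CC1)C)=O)(C)Cc1ccc(cc1)Cl.[CH3:8]>>c1cc(Cl)ccc1CN(C)C([C@@]1(N(CC1)C([C:1]1C(=C(S[C@@H:3]1[CH3:8])Cl)OC)=O)C)=O`. C3 carries one hydrogen and sits next to the ring sulfur. Its neighbour C1 carries the amide carbonyl, whose nitrogen belongs to a four-membered ring. The methoxy group sits on the other ring carbon beside C1, and the chlorine sits on the carbon beside sulfur. C3-C8 forms, and C1-C3 turns into a single bond. The step is an attack of a small carbon radical on a ring carbon of a five-membered aromatic ring.

The forecaster reasoned that giving up the ring's aromatic character would be the main cost. It thought that cost should be smaller in thiophene than in benzene. The forecaster expected the amide carbonyl on C1 to delocalise the radical and to lower the ring's acceptor orbital. Twisting of the amide might limit that help, and the forecaster expected no dramatic cut in the barrier. The forecaster judged that a lone hydrogen on C3 would leave the approach open. It reasoned that a clearly exothermic step should have an early transition state, with C3-C8 staying long there.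

Now the geometry. The computed structure has C3-C8 at 2.27 Å in the transition state. For scale, the same bond shows a C3-C8 length of 1.53 Å at the product end. The blind forecast of 2.30 Å for C3-C8 at the saddle was 0.03 Å too long. Next to look at is the ring bond, with C1-C3 of length 1.36 Å in the path's first minimum, C1-C3 measuring 1.39 Å in the transition structure and C1-C3 measuring 1.51 Å at the product end.

Then the energies. Barriers start from the separated molecules, as gas-phase electronic energy. Both geometries and energies were computed with a neural network potential, OrbMol v2. The step faces a 5.5 kcal/mol barrier. The blind guess of 6.0 kcal/mol for the barrier turned out 0.5 kcal/mol too high. The balance for the whole step is a reaction energy of -32.9 kcal/mol, between the isolated, relaxed molecules of both sides. One initial conformer underlies the barrier. The potential was trained to match ωB97M-V with def2-TZVPD. A shift fitted to DFT on related steps raised the energy of the separated reactants by four tenths of a kcal/mol.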